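For the step `c1([N+]([O-])=O)n([C@@H]2CCC[C@H]3[C@@H:2]2O3)ccn1.O=C1c2c(cccc2)C([N:5]1[O:8])=O>>n1ccn([C@@H]2CCC[C@H]3[C:2]2O3)c1[N+]([O-])=O.C1(=O)c2ccccc2C(=O)[N:5]1[OH:8]`, what has to change, what do the reacting bonds measure at the saddle point, and how high is the barrier?

The substrate holds a three-membered epoxide ring fused to a six-membered carbocycle. C2 is one of the two epoxide carbons. Its neighbours are H2, the epoxide oxygen, the other epoxide carbon and the ring carbon that bears a nitrogen of the imidazole. That imidazole carries a nitro group on the carbon between its two nitrogens. The phthalimide oxyl has a five-membered imide ring fused to a benzene ring. Its nitrogen, N5, lies between the two carbonyl carbons, and O8 is drawn as the radical centre, with N5 as its only neighbour.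

In kind, the step is a hydrogen atom transfer to the phthalimide N-oxyl radical.

The C2-H2 bond breaks and the H2-O8 bond forms. In the drawn product C2 is the radical centre, and its epoxide ring remains closed.

How long are the forming and the breaking bond at the transition state? The saddle point shows 1.15 Å for H2-O8 and 1.37 Å for C2-H2. For comparison, the computation returns C2-H2 measuring 1.08 Å in the path's first minimum and H2-O8 at 0.98 Å at the product end.

N5-O8 is drawn as a single line on both sides, so the drawing alone leaves open what happens to it. What do its computed lengths say? Across the step they are N5-O8 at 1.25 Å at the reactant end of the path, N5-O8 at 1.33 Å at the saddle point and N5-O8 at 1.36 Å in the path's last minimum.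

How high a barrier belongs to removing this hydrogen from an epoxide carbon? For the energies, the zero is the two partners' complex, with gas-phase electronic energy. The neural network potential OrbMol v2 provided the geometries and energies. The potential mimics ωB97M-V/def2-TZVPD. Each electronic energy includes a correction from a small network trained on similar steps at the potential's target DFT level. This step has a barrier of 28.9 kcal/mol. One conformer and arrangement of the partners was followed, and a lower one may exist.

Where does the step finish? The calculation assigns it a reaction energy that comes to 22.9 kcal/mol, between the two end minima, the products staying together as one complex. Electronic energies include no zero-point energy, and a hydrogen moves in this step.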